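Notes to self on the benzisoxazole step. The forecaster saw the structures, the bonds that change, the level, the medium and what was being asked, and it saw none of the calculated numbers. The step as drawn is `COC(=O)c1ccc[c:7]2c1[c:4]([C:10](=[O:1])[O-:3])[n:9][o:8]2>>COC(=O)c1ccc[c:7]([O-:8])c1[C:4]#[N:9].[C:10](=[O:1])=[O:3]`.

The step drawn here, read from left to right, is a Kemp decarboxylation, in which a 1,2-benzisoxazole-3-carboxylate loses carbon dioxide in one step as the N-O bond breaks.

Reading the left side: C10 is the carboxylate carbon, bonded to C4. C4 belongs to a five-membered ring with N9, O8, C7 and one fused carbon. The ester group stands on the benzene ring next to that fused carbon, meta to C7. Two bonds break, C10-C4 and N9-O8. On the right, C4 and N9 make up the cyano group, O8 is an anionic oxygen on C7, and C10 has left as carbon dioxide.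

The forecaster reasoned that the electrons left on C4 would flow into a new triple bond to N9 and that O8 would be released as a phenolate. It expected a large driving force from turning a weak heterocycle into these products. The forecaster argued that the ester should stabilise the charge on O8 and modestly lower the barrier. It thought the carboxylate would be poorly solvated in acetonitrile, and it expected that charge to delocalise readily into the leaving fragments. From these arguments the forecaster inferred one figure for the barrier.

For the geometry, the forecaster argued that C10-C4 would have to stretch considerably at the saddle point. It pictured that bond as clearly stretched yet short of separated fragments. The forecaster reasoned that the weak and polarised N9-O8 would need only a moderate stretch for the electron flow to become downhill. The forecaster concluded that the transition state would be central, roughly midway along the path.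

Now the calculation. Energies are given in free energy (low modes after Grimme, 1 atm) at B3LYP-D3(BJ)/def2-TZVP//B3LYP-D3(BJ)/ma-def2-SVP (with p functions on hydrogen) in a conductor-like polarizable continuum model of acetonitrile, unless something else is named, and a barrier is counted from the minimum at the reactant end of the path; the geometries were optimised in that medium too.

Start with the energy of the whole step. The step carries a reaction energy of -34.3 kcal/mol in free energy (low modes after Grimme, 1 atm) between the minima at the two ends of the path at B3LYP-D3(BJ)/def2-TZVP//B3LYP-D3(BJ)/ma-def2-SVP (with p functions on hydrogen) in a conductor-like polarizable continuum model of acetonitrile.

How much does the medium do to the electronic barrier? Going from the gas phase to a conductor-like polarizable continuum model of acetonitrile at B3LYP-D3(BJ)/ma-def2-SVP (with p functions on hydrogen), both on the geometries optimised in a conductor-like polarizable continuum model of acetonitrile, in electronic energy, raises the barrier, counted from the reactant at its lowest located minimum, by 11.2 kcal/mol.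

Next, the height of the barrier in free energy. With the saddle point and the minima on both sides kept as optimised at B3LYP-D3(BJ)/ma-def2-SVP (with p functions on hydrogen), the barrier in free energy (low modes after Grimme, 1 atm) above the minimum at the reactant end of the path in a conductor-like polarizable continuum model of acetonitrile comes to 18.2 kcal/mol at B3LYP-D3(BJ)/ma-def2-SVP (with p functions on hydrogen), 25.0 kcal/mol at M06-2X/def2-TZVP, 22.0 kcal/mol at PBE0-D3(BJ)/def2-TZVP, 24.5 kcal/mol at ωB97M-V/def2-TZVP and 15.2 kcal/mol at B3LYP-D3(BJ)/def2-TZVP. The blind forecast of 17.0 kcal/mol for the barrier in free energy (low modes after Grimme, 1 atm) above the minimum at the reactant end of the path at B3LYP-D3(BJ)/def2-TZVP//B3LYP-D3(BJ)/ma-def2-SVP (with p functions on hydrogen) in a conductor-like polarizable continuum model of acetonitrile lies 1.8 kcal/mol over the calculated value and counts as a hit.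

On to the geometry, taking the carbon-carbon bond to begin with. The reactant has a C10-C4 distance of 1.53 Å at the reactant end of the path, and the saddle point has a C10-C4 distance of 1.87 Å at the transition state. The forecast of 2.05 Å for C10-C4 is 0.18 Å longer than the calculated value.

The ring bond is the other one to check. The reactant has an N9-O8 distance of 1.41 Å at the reactant end of the path, and the saddle point has an N9-O8 distance of 2.04 Å at the transition state. The forecast of 1.72 Å for N9-O8 is 0.32 Å shorter than the calculated value.

Bond orders give the electronic side of the same structure. Charges are IAO charges and bond orders are Wiberg bond orders in the IAO basis, at B3LYP-D3(BJ)/ma-def2-SVP (with p functions on hydrogen).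

The two breaking bonds show a bond order of 0.46 for C10-C4 at the transition state and a bond order of 0.39 for N9-O8. In the same structure, the future cyano bond has a bond order of 2.14 for C4-N9, and the bond from C7 to the ring oxygen has a bond order of 1.34 for O8-C7. The departing carboxyl unit has a bond order of 1.69 for O3-C10 and a bond order of 1.66 for C10-O1.

How far along is each breaking bond? C10-C4 has made 49% of its change in bond order, and N9-O8 has made 63% of its change in bond order. On average the two breaking bonds stand at 56% of their change in bond order, and along the path the bonds change in one stage. The blind forecast that the transition state would be central holds: the transition state is central.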